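Which groups sit on and next to the reacting atoms? The reaction as drawn is `Fc1c(F)c(F)c([CH2:1][C:7]Cl)c(F)c1F>>Fc1c(F)c(F)c(/[CH:1]=[CH:7]/Cl)c(F)c1F`. On the left, C1 is a methylene carbon that joins a pentafluorophenyl ring to C7, and H1 is one of its two hydrogens. C7 carries a chlorine, has no hydrogen and makes two bonds in all, one to that chlorine and one to C1. The ring carbon bound to C1 stands between two carbons that each bear fluorine.

As drawn, from left to right, this step is a 1,2-shift of hydrogen in a singlet carbene.

What molecule stands on each side? The left-hand species, `Fc1c(F)c(F)c([CH2:1][C:7]Cl)c(F)c1F`, is the carbene, with C7 as its carbene carbon. The right-hand species, `Fc1c(F)c(F)c(/[CH:1]=[CH:7]/Cl)c(F)c1F`, is a chloroalkene, drawn with the ring and the chlorine on opposite sides of the double bond between C1 and C7.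

Which bonds are new and which are gone? H1-C7 forms, and H1-C1 breaks: H1 passes from C1 to C7. C1-C7, drawn single on the left, rises to a double bond.

What sits at the two alkene carbons? C1 bears the ring and one hydrogen. C7 bears the chlorine and the former H1.

Electronic energies in the gas phase are used throughout; a reaction energy is the difference between the reactant and the product, each at its lowest located minimum; the geometries come from B3LYP-D3(BJ)/def2-SVP and stay the same at both levels. For this step the calculation gives a reaction energy of -63.1 kcal/mol at B3LYP-D3(BJ)/def2-SVP and of -61.2 kcal/mol at B3LYP-D3(BJ)/def2-TZVP, a shift of +1.9 kcal/mol. Among the 117 steps counted for this class, the same change of level shifts the reaction energy by +1.5 kcal/mol in the median, by +0.7 kcal/mol to +2.2 kcal/mol in eight of ten; this step is among those counted and lies inside that span. With a further step of this class in hand, add 1.5 kcal/mol to the value at B3LYP-D3(BJ)/def2-SVP, and the result estimates that step's reaction energy at B3LYP-D3(BJ)/def2-TZVP, with a margin of 0.8 kcal/mol, that span's farthest reach from its median; it is the shift's spread that the margin measures: how near either level comes to the true value is another matter. Applied to this step, the rule turns -63.1 kcal/mol into -61.6 kcal/mol (plus 1.5 kcal/mol); the value computed at B3LYP-D3(BJ)/def2-TZVP is -61.2 kcal/mol; the two values lie 0.4 kcal/mol apart, inside the margin.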